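The ring of atoms in which the bonds change, in `C[N-:8][N+:5]#[C:2]C(F)(F)F.CC(C)OC[C:9]#[CH:7]>>CC(C)OC[c:9]1[c:2](C(F)(F)F)[n:5][n:8](C)[cH:7]1`, has five members at the saddle point: C2, N5 and N8 from the left-hand molecule, C9 and C7 from the alkyne. C2 carries the trifluoromethyl group and N8 the methyl group, with a formal minus charge on N8 and a formal plus charge on N5. C7 bears the hydrogen of the alkyne, and C9 bears the methylene group of the isopropyl ether. Two bonds form, C2-C9 and N8-C7. The step drawn here, read from left to right, is a 1,3-dipolar cycloaddition of a nitrile imine to an alkyne.

Before I quote a barrier for this step in a route plan, I want two things. How high does the saddle point stand above the starting molecules? And how far does that number differ from level to level? The saddle point and the minima on both sides were optimised at B3LYP-D3(BJ)/def2-SVP; every other level here is a single point on those structures. What follows is electronic energy at B3LYP-D3(BJ)/def2-SVP in the gas phase, with each barrier counted from the separated molecules, wherever nothing else is named.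

Three single-point levels stand beside that one, and I read the shifts before any barrier. For the first of them, from B3LYP-D3(BJ)/def2-SVP to PBE0-D3(BJ)/def2-TZVP//B3LYP-D3(BJ)/def2-SVP the barrier, counted from the separated molecules, rises by 2.9 kcal/mol; both barriers are in electronic energy in the gas phase. For the second, from B3LYP-D3(BJ)/def2-SVP to ωB97X-D/6-311+G(d,p)//B3LYP-D3(BJ)/def2-SVP the barrier, counted from the separated molecules, rises by 4.6 kcal/mol; both barriers are in electronic energy in the gas phase. For the third, from B3LYP-D3(BJ)/def2-SVP to ωB97X-D/def2-TZVP//B3LYP-D3(BJ)/def2-SVP the barrier, counted from the separated molecules, rises by 6.3 kcal/mol; both barriers are in electronic energy in the gas phase.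

Now the barriers themselves, in the same order, with the geometry's own level at the head. Level after level on the same structures (the saddle point and the minima on both sides, from B3LYP-D3(BJ)/def2-SVP), the barrier in electronic energy above the separated molecules in the gas phase reads 2.4 kcal/mol at B3LYP-D3(BJ)/def2-SVP, 5.3 kcal/mol at PBE0-D3(BJ)/def2-TZVP, 7.0 kcal/mol at ωB97X-D/6-311+G(d,p) and 8.7 kcal/mol at ωB97X-D/def2-TZVP.

How much energy does the whole step release, from the two starting molecules to `CC(C)OCc1cn(C)nc1C(F)(F)F`? For this step the calculation finds a reaction energy that comes to -119.0 kcal/mol between the separate, relaxed molecules of the two sides, in electronic energy at B3LYP-D3(BJ)/def2-SVP in the gas phase. Then comes a reaction energy that comes to -120.5 kcal/mol between the separate, relaxed molecules of the two sides, in electronic energy at PBE0-D3(BJ)/def2-TZVP//B3LYP-D3(BJ)/def2-SVP in the gas phase. The second single point gives a reaction energy that comes to -120.1 kcal/mol between the separate, relaxed molecules of the two sides, in electronic energy at ωB97X-D/6-311+G(d,p)//B3LYP-D3(BJ)/def2-SVP in the gas phase. The third gives a reaction energy that comes to -118.0 kcal/mol between the separate, relaxed molecules of the two sides, in electronic energy at ωB97X-D/def2-TZVP//B3LYP-D3(BJ)/def2-SVP in the gas phase.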